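Two bonds have to be made in `CC(=O)[C:3]#[N+:8][S-:9].N#CC[N:1]=[CH2:2]>>CC(=O)[C:3]1=[N:8][S:9][N:1](CC#N)[CH2:2]1`: C3-C2 and S9-N1.

The step drawn here, read from left to right, is a 1,3-dipolar cycloaddition of a nitrile sulfide to an imine. This way round is one of two ways in which these two partners could add; calculation alone does not settle which way such partners take in an experiment.

What is the molecule on the left that carries C3? The nitrile sulfide `CC(=O)[C:3]#[N+:8][S-:9]` has a chain of three reacting-end atoms, C3, N8 and S9, with a triple bond between C3 and N8. As drawn, N8 bears a formal positive charge and S9 a formal negative charge.

What is its partner? The imine `[CH2:2]=[N:1]CC#N` has a double bond between C2 and N1.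

What sits at the reacting atoms? C3 carries an acetyl group, joined through the carbonyl carbon. C2 is a methylene end with two hydrogens. N1 carries a cyanomethyl group. S9 has no substituent.

What stands on the right? The product `CC(=O)[C:3]1=[N:8][S:9][N:1](CC#N)[CH2:2]1` is one molecule with a five-membered ring made of C3, N8, S9, N1 and C2, and it is drawn with no formal charges.

Which bonds are gone? None is broken outright. C3-N8 drops from a triple to a double bond, and C2-N1 drops to a single bond.

All energies are electronic energies in the gas phase; both levels are run on one set of geometries, from B3LYP-D3(BJ)/def2-SVP; by reaction energy is meant the difference between the separate, relaxed molecules of the two sides. From B3LYP-D3(BJ)/def2-SVP to B3LYP-D3(BJ)/def2-TZVP this step's reaction energy goes from -35.6 kcal/mol to -33.4 kcal/mol: a shift of +2.2 kcal/mol. Over 69 counted steps of this class, the median shift is +5.1 kcal/mol, with eight of ten between +3.6 kcal/mol and +6.6 kcal/mol; this step is not among those counted; it lies under that span. For a further step in this class, the class's rule gives that step's reaction energy at B3LYP-D3(BJ)/def2-TZVP as the one at B3LYP-D3(BJ)/def2-SVP plus 5.1 kcal/mol, usually to within 1.5 kcal/mol, as far as that span reaches from the median; such a margin covers the move from one level to the other and says nothing of the error left at the second. For this step the rule yields -35.6 kcal/mol plus 5.1 kcal/mol, that is -30.5 kcal/mol, where B3LYP-D3(BJ)/def2-TZVP gives -33.4 kcal/mol, a gap of 2.9 kcal/mol, outside the margin.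

How often such an estimate holds was counted on some computed cases of the class; for further cases it may hold less often.

On the same geometries the more reliable ωB97M-V/def2-TZVP gives this step a reaction energy of -45.2 kcal/mol.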